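`Cl[C:1]([CH:6]=[CH2:2])=[CH2:5].N#C[C:3](C#N)=[CH2:9]`

Let us start at the board with one position, C1 of the diene, and the eight groups we try there: chloro, ethyl, methyl, fluoro, cyclopropyl, trifluoromethyl, bromo and acetoxy. Everything else stays the same in all eight, including the partner, an alkene whose C3 carries two cyano groups and whose C9 is a methylene end. We draw the chloro member: `Cl[C:1]([CH:6]=[CH2:2])=[CH2:5].N#C[C:3](C#N)=[CH2:9]>>N#C[C:3]1(C#N)[CH2:2][CH:6]=[C:1](Cl)[CH2:5][CH2:9]1`. Two bonds form, C2-C3 and C5-C9, and the reacting atoms make a ring of six atoms at the transition state. Reading around that ring, C1-C5 drops to a single bond, C2-C6 drops to a single bond, C3-C9 drops to a single bond, and C6-C1 rises to a double bond.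

Where does the varied group sit relative to all this? It stands on C1, an inner carbon of the diene, which takes no new bond to the partner itself. C5 is joined directly to C1, and C2 lies beyond C6, two bonds from C1. The diene is thus unsymmetrical as drawn, with the group beside one new bond and away from the other.

We can sort the eight by the atom that joins the group to C1. Chloro, fluoro and bromo put a halogen there. Ethyl, methyl, cyclopropyl and trifluoromethyl put a carbon there; in trifluoromethyl that carbon bears three fluorines, and in cyclopropyl it belongs to a three-membered ring. Acetoxy puts an oxygen there, joined in turn to a carbonyl carbon.

Two questions stand on the board. How high is the barrier for each group? And which other quantity changes from member to member along with it?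

We begin with the barriers. What follows is electronic energy at ωB97M-V/def2-TZVP on geometries from B3LYP-D3(BJ)/def2-SVP in the gas phase, with each barrier counted from the separated molecules, wherever nothing else is named. The lowest barrier in electronic energy above the separated molecules at ωB97M-V/def2-TZVP//B3LYP-D3(BJ)/def2-SVP in the gas phase in the series is 9.6 kcal/mol, for the cyclopropyl member. Next, the highest barriers in electronic energy above the separated molecules at ωB97M-V/def2-TZVP//B3LYP-D3(BJ)/def2-SVP in the gas phase in the series are about the same: 14.7 kcal/mol for the trifluoromethyl member, 14.1 kcal/mol for the fluoro member, 13.9 kcal/mol for the bromo member and 13.8 kcal/mol for the chloro member. The barrier in electronic energy above the separated molecules at ωB97M-V/def2-TZVP//B3LYP-D3(BJ)/def2-SVP in the gas phase for the ethyl member, 12.0 kcal/mol, and that for the methyl member, 12.7 kcal/mol, are about the same. The group joined through oxygen comes out with a barrier for the acetoxy member of 11.4 kcal/mol in electronic energy above the separated molecules at ωB97M-V/def2-TZVP//B3LYP-D3(BJ)/def2-SVP in the gas phase. All eight span a range of 5.1 kcal/mol between the lowest and the highest value of the barrier in electronic energy above the separated molecules at ωB97M-V/def2-TZVP//B3LYP-D3(BJ)/def2-SVP in the gas phase in the series.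

Now the two new bonds at the saddle point. By bond order is meant the Wiberg bond order in the IAO basis, at B3LYP-D3(BJ)/def2-SVP. Where on the path does the saddle point stand? The transition state is early in all eight members. Which of C2-C3 and C5-C9 has come further? We take the cyclopropyl member: C2-C3 stands at 12% of its change in bond order at the transition state of the cyclopropyl member, while C5-C9 stands at 48% of its change in bond order. The trifluoromethyl member gives the next pair: C2-C3 stands at 19% of its change in bond order at the transition state of the trifluoromethyl member, while C5-C9 stands at 48% of its change in bond order. With oxygen on C1, C5-C9 is further along than C2-C3 at the transition state of the acetoxy member.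

Then we turn to the product side. Every member closes to a six-membered ring like `N#C[C:3]1(C#N)[CH2:2][CH:6]=[C:1](C2CC2)[CH2:5][CH2:9]1`, with the group still on C1 and a double bond between C1 and C6. On the halogen side, the calculation has a reaction energy of -48.0 kcal/mol in electronic energy between the separate, relaxed molecules of the two sides at ωB97M-V/def2-TZVP//B3LYP-D3(BJ)/def2-SVP in the gas phase for the chloro member and a reaction energy of -48.0 kcal/mol in electronic energy between the separate, relaxed molecules of the two sides at ωB97M-V/def2-TZVP//B3LYP-D3(BJ)/def2-SVP in the gas phase for the bromo member. Fluorine on C1 gives a reaction energy of -47.1 kcal/mol in electronic energy between the separate, relaxed molecules of the two sides at ωB97M-V/def2-TZVP//B3LYP-D3(BJ)/def2-SVP in the gas phase for the fluoro member. Among the groups joined through carbon, the computed values include a reaction energy of -48.8 kcal/mol in electronic energy between the separate, relaxed molecules of the two sides at ωB97M-V/def2-TZVP//B3LYP-D3(BJ)/def2-SVP in the gas phase for the methyl member and a reaction energy of -49.1 kcal/mol in electronic energy between the separate, relaxed molecules of the two sides at ωB97M-V/def2-TZVP//B3LYP-D3(BJ)/def2-SVP in the gas phase for the ethyl member. The same set continues with a reaction energy of -49.4 kcal/mol in electronic energy between the separate, relaxed molecules of the two sides at ωB97M-V/def2-TZVP//B3LYP-D3(BJ)/def2-SVP in the gas phase for the trifluoromethyl member and a reaction energy of -49.4 kcal/mol in electronic energy between the separate, relaxed molecules of the two sides at ωB97M-V/def2-TZVP//B3LYP-D3(BJ)/def2-SVP in the gas phase for the cyclopropyl member. Through oxygen, the figure is a reaction energy of -49.9 kcal/mol in electronic energy between the separate, relaxed molecules of the two sides at ωB97M-V/def2-TZVP//B3LYP-D3(BJ)/def2-SVP in the gas phase for the acetoxy member.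

Does the reaction energy go along with the barrier here?

Among the eight members, in every pair that differs in both, the lower barrier in electronic energy above the separated molecules at ωB97M-V/def2-TZVP//B3LYP-D3(BJ)/def2-SVP in the gas phase goes with the lower reaction energy between the separate, relaxed molecules of the two sides; in nine further pairs the barrier differs though the reaction energy does not.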